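The forecaster's first thought on seeing `C=[CH:3]C[CH:6]=[O:5]` and `N[NH2:4]` was that the hydrogens would be the hard part. I retell its reasoning before I look at anything computed.

I read the drawn structures for myself. N4 of the hydrazine bonds to the aldehyde carbon C6. H3 sits on the vinyl carbon C3 in the reactant and on O5 in the product. H4 sits on N4 in the reactant and on C3 in the product. So C3-H4, C6-N4 and O5-H3 form. N4-H4 and C3-H3 break. The product is one molecule, `C=CCC(O)NN`.

Now the expectation. The forecaster reasoned that giving up a vinyl hydrogen should be costly. It reasoned that moving a second hydrogen and making the bond to nitrogen in the same event would demand awkward alignment of several atoms. The forecaster thought that a good nucleophile and a good acceptor would help, but it judged that this would not make up for two hydrogen shifts. It therefore expected a very tall barrier. The forecaster assumed only a mild driving force, and it inferred that the transition state should be central. For C6-N4 it expected a length of a partly made bond. For N4-H4 it expected a bond stretched noticeably but not broken.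

That is the expectation. I turn to the calculation.

The saddle point and the energies are the RGD1 data set's: electronic energies at B3LYP-D3/TZVP in the gas phase, each side as the set optimised it, each molecule on its own. The set assigned the saddle point to this reaction with a trained classifier and reports no path followed from it at a DFT level. Bond orders (Wiberg, IAO basis) and IAO charges are ours, at B3LYP-D3(BJ)/def2-SVP on the set's geometries.

I begin with geometry. The reacting atoms form a ring of six atoms at the saddle point. I ask about the bond to nitrogen. The optimised structure has C6-N4 at 1.59 Å at the transition state. On this length: the forecast of 1.58 Å for C6-N4 is 0.01 Å shorter than the calculated value and counts as a hit.

Next I ask about the hydrogen on nitrogen. The saddle point shows N4-H4 at 1.06 Å. The forecast of 1.35 Å for N4-H4 is 0.29 Å longer than the calculated value.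

The other hydrogen comes next. I find C3-H3 at 1.72 Å and O5-H3 at 1.08 Å. The remaining contact is C3-H4 at 2.02 Å.

How far has each bond come? For the heavy-atom bond, C6-N4 stands at 81% of its change in bond order. For H3, C3-H3 stands at 69% of its change in bond order, and O5-H3 stands at 68% of its change in bond order. For H4, N4-H4 stands at 18% of its change in bond order, and C3-H4 stands at 11% of its change in bond order. I set two of these side by side: at the transition state, C6-N4 is further along than N4-H4. The spread among them is expressed by a synchronicity of 0.65 at the transition state.

I want the average as well: the several forming and breaking bonds have made 50% of their change in bond order on average at the transition state. As to where the saddle point stands, the blind forecast that the transition state would be central holds: the saddle point is central.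

Now the energies. Between reactants and product the calculation gives a reaction energy of -14.1 kcal/mol. For the back reaction there is a 67.2 kcal/mol reverse barrier above the product. In the forward direction I arrive at a 53.0 kcal/mol barrier above the separate reactants. On the height of that climb: the blind forecast of 68.0 kcal/mol for the barrier lies 15.0 kcal/mol over the calculated value.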